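The reactant `C1C[CH2:6][N:9]=[CH:8]O1` is a six-membered ring that holds one nitrogen and one oxygen. The methylene carbon C6 carries the hydrogen H6 and is bonded directly to N9. N9 is joined by a double bond to C8, and C8 in turn is bonded to the ring oxygen. On its other side C6 has a further ring methylene group as neighbour.

In the product `C1C[CH-:6][NH:9][CH:8]=[O+]1` the hydrogen sits on the nitrogen. C6-H6 breaks and N9-H6 forms, so the hydrogen moves between two atoms that are themselves bonded. As drawn, C6 is left with a formal negative charge, the ring oxygen takes a formal positive charge and a double bond to C8, and C8-N9 drops to a single bond. At the saddle point the reacting atoms C6, H6 and N9 form a ring of three atoms.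

Two questions are open for a shift of this kind. How high is the barrier, and what does the charge-separated product cost against the neutral ring? A third question concerns the method: by how much does each number move when the energy is taken again at another level on the same set of optimised structures?

The convention comes before any value: barriers are counted from the minimum at the reactant end of the path; unless something else is named they are given in electronic energy, in the gas phase, at B3LYP-D3(BJ)/def2-SVP. For the hydrogen shift the calculation gives a barrier of 74.0 kcal/mol in electronic energy above the minimum at the reactant end of the path at B3LYP-D3(BJ)/def2-SVP in the gas phase. For the product side it gives a reaction energy of 41.2 kcal/mol in electronic energy between the minima at the two ends of the path at B3LYP-D3(BJ)/def2-SVP in the gas phase.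

The same functional can be taken without its dispersion term. The calculation then gives a barrier of 73.9 kcal/mol in electronic energy above the minimum at the reactant end of the path at B3LYP/def2-SVP//B3LYP-D3(BJ)/def2-SVP in the gas phase. As for the shift, going from B3LYP-D3(BJ)/def2-SVP to B3LYP/def2-SVP//B3LYP-D3(BJ)/def2-SVP, in electronic energy in the gas phase, moves the barrier, counted from the minimum at the reactant end of the path, by 0.1 kcal/mol, which counts as about the same. The product side comes out as a reaction energy of 41.2 kcal/mol in electronic energy between the minima at the two ends of the path at B3LYP/def2-SVP//B3LYP-D3(BJ)/def2-SVP in the gas phase.

The remaining level changes both the functional and the basis set. Here the calculation gives a barrier of 77.8 kcal/mol in electronic energy above the minimum at the reactant end of the path at M06-2X/def2-TZVP//B3LYP-D3(BJ)/def2-SVP in the gas phase. The product side comes out as a reaction energy of 45.6 kcal/mol in electronic energy between the minima at the two ends of the path at M06-2X/def2-TZVP//B3LYP-D3(BJ)/def2-SVP in the gas phase. Against the level of the geometries, going from B3LYP-D3(BJ)/def2-SVP to M06-2X/def2-TZVP//B3LYP-D3(BJ)/def2-SVP, in electronic energy in the gas phase, raises the barrier, counted from the minimum at the reactant end of the path, by 3.7 kcal/mol.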